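`[CH3:4][OH:6].FC[CH:1]=[O:2]>>[CH2:4]=[O:6].FC[CH2:1][OH:2]`

`[CH3:4][OH:6].COC(C[CH:1]=[O:2])OC>>[CH2:4]=[O:6].COC(C[CH2:1][OH:2])OC`

The two reactions drawn here belong to one class: read from left to right, each is an uncatalysed transfer of two hydrogens from an alcohol to a carbonyl group.

Both reactions share one hydrogen source, methanol, and one reacting function in the partner, an aldehyde group. In methanol, C4 carries H4 and O6 carries H6; in the aldehyde group, C1 is double-bonded to O2. In both reactions the H4-C4 bond and the O6-H6 bond break, H4 forms a new bond to C1, and H6 forms a new bond to O2. C4-O6 rises to a double bond, and C1-O2 drops to a single bond. The two reactions differ in one group, which stands on the methylene carbon bonded to C1. This carbon is next to a reacting atom and is itself no reacting atom. In the fluoro member the partner is fluoroacetaldehyde, with a fluorine atom on the methylene carbon. In the dimethoxymethyl member that carbon carries a dimethoxymethyl group in place of the fluorine: a carbon with one hydrogen and two methoxy groups. Methanol becomes formaldehyde in both reactions. Each aldehyde becomes a primary alcohol, with the former H4 on C1 and the former H6 on O2, and the changed group stays in its place on the chain.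

The zero of both barriers is the separated molecules; two barriers that lie 1.0 kcal/mol or less apart count as too close to call; the energies in both media rest on the geometries optimised in the gas phase; electronic energy and the level B3LYP-D3(BJ)/def2-SVP hold for every barrier here.

For the fluoro member the barrier in the gas phase is 19.6 kcal/mol, for the dimethoxymethyl member it is 18.5 kcal/mol; the dimethoxymethyl member's is the lower by 1.1 kcal/mol.

In a conductor-like polarizable continuum model of toluene the barrier is 20.9 kcal/mol for the fluoro member and 20.4 kcal/mol for the dimethoxymethyl member: the two lie 0.5 kcal/mol apart, too close to call.

Going from the gas phase to the conductor-like model of toluene, the barrier of the fluoro member moves by +1.3 kcal/mol, that of the dimethoxymethyl member by +1.9 kcal/mol; the dimethoxymethyl member's barrier less the fluoro member's makes a gap of -1.1 kcal/mol before the change and of -0.5 kcal/mol after, a move of 0.6 kcal/mol.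

Among 250 counted pairs that 226 reactions of the class form, the same change of medium moves a barrier by 1.4 kcal/mol in the median and a pair's gap by 0.2 kcal/mol, sizes without sign; eight of ten gaps move by 0.5 kcal/mol or less; among the 136 pairs with a called gap in the gas phase the order is the same in the conductor-like model of toluene for 121, the other way round for none and too close to call for 15; this pair is among those counted.

If a further pair of this class is in question, carry the gap over from the gas phase to the conductor-like model of toluene unchanged and allow 0.5 kcal/mol, which covers eight cases of ten; the barriers themselves move at least twice as far: 1.4 kcal/mol in the median against 0.2 kcal/mol; what is counted is how the change of medium carries through a pair, not the error of the continuum model.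

With 0.6 kcal/mol, the move of this pair's gap lies beyond the 0.5 kcal/mol that eight of ten keep; and the order that is called in the gas phase cannot be called in the conductor-like model of toluene.

How often such an estimate holds was counted on some computed cases of the class; for further cases it may hold less often.

On the same geometries the more reliable ωB97M-V/def2-TZVP gives gas-phase barriers of 29.0 kcal/mol for the fluoro member and 28.8 kcal/mol for the dimethoxymethyl member.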